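What happens to the reacting atoms in the step `n1nn(cn1)CCCc1c(C#Cc2c(Cl)cc([c:7]c2)OC[CH:8]=[CH2:6])ccc(c1)C(=O)O>>C(#Cc1c[c:7]2[CH2:6][CH:8]COc2cc1Cl)c1c(cc(cc1)C(=O)O)CCCn1nnnc1`, and how high is its barrier?

C7 is a carbon of the chlorinated aryl ring and carries no hydrogen as drawn. One ring neighbour of C7 bears the ether oxygen, and from that oxygen a methylene group links to C8, which is double-bonded to the terminal methylene carbon C6. On the same ring, the chlorine stands para to C7 and the alkyne stands meta to it. Beyond the alkyne lies a second aryl ring, with a carboxylic acid group and a three-carbon chain ending in a tetrazole ring.

Read left to right, the step is a six-membered ring closure by an aryl radical onto an allyl group.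

The new ring holds C7, its oxygen-bearing neighbour, the oxygen, the methylene carbon, C8 and C6. One bond forms, C6-C7, and C6-C8 becomes single. In the product as drawn, C8 carries the radical.

The allyl double bond shows C6-C8 at 1.32 Å at the reactant end of the path. How far apart are C6 and C7 in the transition structure, and how much has C6-C8 stretched there? The computed structure shows C6-C7 measuring 2.32 Å at the transition state, alongside a C6-C8 distance of 1.35 Å at the saddle. The new ring in the product carries C6-C7 at 1.51 Å in the path's last minimum, beside a C6-C8 separation of 1.48 Å at the product end of the path.

What is the barrier? For the energies, barriers start from the reactant-side minimum, in gas-phase free energy (298 K, 1 atm, Grimme's treatment of low modes). The source of the coordinates and energies is the neural network potential OrbMol v2. The calculation yields a barrier that comes to 6.2 kcal/mol. Where does the step land? It comes out with a reaction energy of -37.9 kcal/mol between the two end minima. The barrier comes from one starting conformer. The potential was built to copy ωB97M-V in def2-TZVPD.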